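How high is the barrier of this step, when one saddle point seems to carry so many numbers?

Let us start with the drawing: `c1cc([C:8]([CH:2]=[C:9]=[O:10])=[O:5])co1.C[C:1](C(F)(F)F)=[O:4]>>C[C@@:1]1(C(F)(F)F)[O:5][C:8](c2ccoc2)=[CH:2][C:9](=[O:10])[O:4]1`. C8 bears the furan ring and O5, and C2 joins C8 to C9, the ketene carbon that carries O10. On the ketone, C1 bears a methyl group, the trifluoromethyl group and the carbonyl oxygen O4. O5-C1 forms and C9-O4 forms. C8-C2 rises to a double bond, O5-C8 drops to a single bond, C2-C9 drops to a single bond and C1-O4 drops to a single bond. The drawn product holds a six-membered ring.

As drawn, from left to right, this step is a [4+2] cycloaddition of an alpha-oxoketene with a carbonyl compound to a 1,3-dioxin-4-one.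

The forecaster reasoned that C9 should be strongly polarized. It reasoned that the trifluoromethyl group should make C1 a good acceptor for the lone pair of O5. The forecaster expected a lower barrier here than for an ordinary ketone partner. It reasoned that two strong carbon-oxygen sigma bonds would replace the ketone pi bond and the ketene pi bond. The forecaster expected a clearly negative reaction energy from that exchange.

To put an energy on all this, we need one convention.

The level is ωB97M-V/def2-TZVP//B3LYP-D3(BJ)/def2-SVP in the gas phase and the energies are given in electronic energy, unless something else is named; a barrier is counted from the separated molecules.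

Start from the bare electronic energy, where the calculation finds a 3.0 kcal/mol barrier in electronic energy above the separated molecules at ωB97M-V/def2-TZVP//B3LYP-D3(BJ)/def2-SVP in the gas phase.

The blind forecast of 15.0 kcal/mol for the barrier in electronic energy above the separated molecules at ωB97M-V/def2-TZVP//B3LYP-D3(BJ)/def2-SVP in the gas phase came out 12.0 kcal/mol too high.

Next on the list of kinds stands a 4.5 kcal/mol barrier in electronic energy with zero-point energy above the separated molecules at ωB97M-V/def2-TZVP//B3LYP-D3(BJ)/def2-SVP in the gas phase. Then comes a 3.9 kcal/mol barrier in enthalpy above the separated molecules at ωB97M-V/def2-TZVP//B3LYP-D3(BJ)/def2-SVP in the gas phase. The harmonic free energy brings an 18.3 kcal/mol barrier in free energy (harmonic, 1 atm) above the separated molecules at ωB97M-V/def2-TZVP//B3LYP-D3(BJ)/def2-SVP in the gas phase.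

The treatment of low modes after Grimme gives each vibration an entropy between that of a harmonic oscillator and that of a free rotor, closer to the rotor the softer the vibration, while zero-point energy and enthalpy stay harmonic. That treatment yields a 19.0 kcal/mol barrier in free energy (low modes after Grimme, 1 atm) above the separated molecules at ωB97M-V/def2-TZVP//B3LYP-D3(BJ)/def2-SVP in the gas phase. The standard state is the remaining choice, and here the harmonic treatment has a 16.5 kcal/mol barrier in free energy (harmonic, 1 M) above the separated molecules at ωB97M-V/def2-TZVP//B3LYP-D3(BJ)/def2-SVP in the gas phase. The Grimme treatment has a 17.1 kcal/mol barrier in free energy (low modes after Grimme, 1 M) above the separated molecules at ωB97M-V/def2-TZVP//B3LYP-D3(BJ)/def2-SVP in the gas phase.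

Now move the zero to the complex of the two partners. From there the saddle point stands at a 10.8 kcal/mol barrier in electronic energy above the complex of the two partners at ωB97M-V/def2-TZVP//B3LYP-D3(BJ)/def2-SVP in the gas phase. The Grimme treatment on this zero shows a 12.9 kcal/mol barrier in free energy (low modes after Grimme, 1 M) above the complex of the two partners at ωB97M-V/def2-TZVP//B3LYP-D3(BJ)/def2-SVP in the gas phase. Counted from the complex of the two partners the barrier in electronic energy at B3LYP-D3(BJ)/def2-SVP in the gas phase is 10.8 kcal/mol higher than counted from the separated molecules. Keep basis-set superposition in mind: with a double-zeta basis, partners that sit close use each other's basis functions, so the complex and the saddle point both come out a few kcal/mol too low relative to the separated molecules.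

Now the reaction energy. The blind forecast of -20.0 kcal/mol for the reaction energy in electronic energy between the separate, relaxed molecules of the two sides at ωB97M-V/def2-TZVP//B3LYP-D3(BJ)/def2-SVP in the gas phase came out 10.7 kcal/mol too high. The two sides have a reaction energy of -30.7 kcal/mol in electronic energy between the separate, relaxed molecules of the two sides at ωB97M-V/def2-TZVP//B3LYP-D3(BJ)/def2-SVP in the gas phase. The path has a reaction energy of -22.8 kcal/mol in electronic energy between the minima at the two ends of the path at ωB97M-V/def2-TZVP//B3LYP-D3(BJ)/def2-SVP in the gas phase. The same path has a reaction energy of -22.1 kcal/mol in electronic energy between the minima at the two ends of the path at B3LYP-D3(BJ)/def2-SVP in the gas phase.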